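Student: How close can somebody come to the barrier and the transition state of this hydrogen shuffle from the drawn structures alone?

A forecaster tried just that. What the forecaster could see was the reactant `N[C:5](N(O)O[CH2:6][OH:7])=[O:2]`, the product `N[CH:5](N(O)O[CH:6]=[O:7])[OH:2]`, the list of bonds that change, the method and the medium. It saw no energy, no distance and no bond order from the calculation.

Let us read the drawing ourselves. H6 sits on C6 and H7 on O7, and C6 is bonded to O7. At the other end stands the carbonyl group of C5 and O2. In the product the former H6 is on C5 and the former H7 is on O2. The C6-H6 bond breaks and the O7-H7 bond breaks. The C5-H6 bond forms and the O2-H7 bond forms. C6-O7 rises to a double bond, and C5-O2 drops to a single bond. The reacting atoms C5, O2, H7, O7, C6 and H6 make up a ring of six at the transition state.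

Now the reasoning from the structures. The forecaster pictured both hydrogens moving in one event around that ring. It reasoned that C6 with its two oxygen neighbours would give up H6 readily. The forecaster argued that C5 would be a reluctant partner for H6, since the lone pairs of its two nitrogen neighbours should feed into the carbonyl group. The forecaster thought that this reluctance would set the height of the barrier, and that it would push the carbon-to-carbon transfer toward the product side. The hop of H7 between the two oxygens was expected to be the easier part and to stand about midway. Weighing the two against each other, it concluded that the transition state should sit centrally.

Then the geometry of the optimised saddle point. On the carbon side we meet C5-H6 measuring 1.37 Å at the transition state, and the forecast of 1.40 Å for C5-H6 came out 0.03 Å too long, which counts as a hit. The partner bond that lets H6 go appears as C6-H6 measuring 1.37 Å. On the oxygen side the structure has O7-H7 measuring 1.28 Å; the forecast of 1.20 Å for O7-H7 came out 0.08 Å too short, which counts as a hit. The bond that receives H7 comes as O2-H7 measuring 1.15 Å.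

How high is the climb? A word on conventions: energies are given in electronic energy at M06-2X/def2-TZVP//B3LYP-D3(BJ)/def2-SVP in the gas phase, unless something else is named, and a barrier is counted from the minimum at the reactant end of the path. The calculation gives a 51.8 kcal/mol barrier in electronic energy above the minimum at the reactant end of the path at M06-2X/def2-TZVP//B3LYP-D3(BJ)/def2-SVP in the gas phase. The blind forecast of 38.0 kcal/mol for the barrier in electronic energy above the minimum at the reactant end of the path at M06-2X/def2-TZVP//B3LYP-D3(BJ)/def2-SVP in the gas phase came out 13.8 kcal/mol too low.

What remains is where along the path the saddle point lies. For this, by bond order is meant the Wiberg bond order in the IAO basis, by charge the IAO charge, at B3LYP-D3(BJ)/def2-SVP. Counted that way, C5-H6 has covered 49% of the way to its product bond order at the transition state, and O7-H7 has covered 61% of the way to its product bond order. The hop of H7 thus lies further toward the product side than the carbon-to-carbon transfer, the reverse of what the forecaster expected. Over all of them, the four forming and breaking bonds have made 56% of their change in bond order on average. As to the position, the blind forecast that the transition state would be central holds: the transition state is central.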